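`Brc1ccc(/[CH:3]=[S+:1]/[O-:8])cc1.FC(F)(F)[C:9]#[CH:5]`

Look first at what sits on the reacting atoms. C3 carries a hydrogen and a para-bromophenyl ring and is joined to S1. S1 is joined to O8, which bears the negative charge as drawn, while S1 bears the positive one. On the other partner, C9 carries the trifluoromethyl group and C5 carries a hydrogen. Here is the step as drawn: `Brc1ccc(/[CH:3]=[S+:1]/[O-:8])cc1.FC(F)(F)[C:9]#[CH:5]>>FC(F)(F)[C:9]1=[CH:5][O:8][S:1][C@@H:3]1c1ccc(Br)cc1`.

Which bonds must form? C3-C9 and O8-C5 are the two new bonds, and a ring of five atoms closes through C3, S1, O8, C5 and C9. The step drawn here, read from left to right, is a 1,3-dipolar cycloaddition of a sulfine (a thiocarbonyl oxide) to an alkyne.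

What can you expect from the structures alone? The forecaster expected the aryl group on C3 to stabilise the transition state by conjugation. The forecaster reasoned that the trifluoromethyl group on C9 should lower the empty orbitals of the alkyne and make it a good partner for the carbon end of the dipole. The forecaster judged that this activation should offset the cost of bending the alkyne. And the energy of the whole step? The forecaster expected it to be strongly favourable because two new sigma bonds would replace two pi bonds. It expected part of that gain to be offset by the lost delocalisation of the dipole and the weak sulfur-oxygen single bond in the ring.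

Now, what does "the barrier" mean? One saddle point can be quoted as several numbers, so you need to fix a convention. What follows is electronic energy at ωB97M-V/def2-TZVP on geometries from B3LYP-D3(BJ)/def2-SVP in the gas phase wherever nothing else is named, with each barrier counted from the separated molecules. The calculation gives a 14.5 kcal/mol barrier in electronic energy above the separated molecules at ωB97M-V/def2-TZVP//B3LYP-D3(BJ)/def2-SVP in the gas phase. As to the climb, the blind forecast of 17.0 kcal/mol for the barrier in electronic energy above the separated molecules at ωB97M-V/def2-TZVP//B3LYP-D3(BJ)/def2-SVP in the gas phase lies 2.5 kcal/mol over the calculated value.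

Now keep the geometries and change the method. On the geometries optimised at B3LYP-D3(BJ)/def2-SVP, the saddle point's and those of the minima on both sides, the barrier in electronic energy above the separated molecules in the gas phase comes to 4.4 kcal/mol at B3LYP-D3(BJ)/def2-SVP, 13.1 kcal/mol at B3LYP/6-31G(d), 13.2 kcal/mol at B3LYP-D3(BJ)/def2-TZVP, 8.7 kcal/mol at ωB97X-D/def2-SVP and 14.5 kcal/mol at ωB97M-V/def2-TZVP. How far does each one move from the geometry's own level? First, set against B3LYP-D3(BJ)/def2-SVP, B3LYP/6-31G(d)//B3LYP-D3(BJ)/def2-SVP raises the barrier, counted from the separated molecules, by 8.7 kcal/mol, both in electronic energy in the gas phase. Next, set against B3LYP-D3(BJ)/def2-SVP, B3LYP-D3(BJ)/def2-TZVP//B3LYP-D3(BJ)/def2-SVP raises the barrier, counted from the separated molecules, by 8.8 kcal/mol, both in electronic energy in the gas phase. Then, set against B3LYP-D3(BJ)/def2-SVP, ωB97X-D/def2-SVP//B3LYP-D3(BJ)/def2-SVP raises the barrier, counted from the separated molecules, by 4.3 kcal/mol, both in electronic energy in the gas phase.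

Where does the step lead? The path ends with a -53.9 kcal/mol reaction energy in electronic energy between the minima at the two ends of the path at ωB97M-V/def2-TZVP//B3LYP-D3(BJ)/def2-SVP in the gas phase. The two minima also show a -61.0 kcal/mol reaction energy in electronic energy between the minima at the two ends of the path at B3LYP-D3(BJ)/def2-SVP in the gas phase. The separate molecules show a -59.5 kcal/mol reaction energy in electronic energy between the separate, relaxed molecules of the two sides at ωB97M-V/def2-TZVP//B3LYP-D3(BJ)/def2-SVP in the gas phase. The blind forecast of -36.0 kcal/mol for the reaction energy in electronic energy between the separate, relaxed molecules of the two sides at ωB97M-V/def2-TZVP//B3LYP-D3(BJ)/def2-SVP in the gas phase lies 23.5 kcal/mol over the calculated value.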